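The bonds to be made and broken are read from the labelled reaction `CC[C:4]#[N+:9][N-:3]C.c1csc([CH:8]=[O:6])c1>>CC[C:4]1=[N:9][N:3](C)[C@H:8](c2cccs2)[O:6]1`. As drawn, from left to right, this step is a 1,3-dipolar cycloaddition of a nitrile imine to a carbonyl group. C4-O6 and N3-C8 are the two new bonds of the product side, and no pair of atoms bonded on the reactant side is parted. C4-N9, a triple bond as drawn in the reactant, is a double bond in the product, and O6-C8 drops to a single bond. The nitrile imine is an open chain of C4, N9 and N3, with a positive formal charge on N9 and a negative one on N3. An ethyl group stands on C4 and a methyl group on N3. The other reactant is an aldehyde of thiophene: C8 carries O6, a hydrogen atom and the thiophene ring, joined through the ring carbon next to sulfur. The product is a neutral heterocycle, and its five-membered ring runs from O6 through C4, N9, N3 and C8 back to O6. O6 now links two carbon atoms, and N3 carries three single bonds. C8 is a stereocentre with four different substituents, drawn as a single configuration. A reaction energy is the difference between the separate, relaxed molecules of the two sides; the geometries come from B3LYP-D3(BJ)/def2-SVP and stay the same at both levels; the comparison is of electronic energies in the gas phase. The reaction energy of this step is -51.3 kcal/mol at B3LYP-D3(BJ)/def2-SVP, -45.2 kcal/mol at B3LYP-D3(BJ)/def2-TZVP: a shift of +6.1 kcal/mol. Over 67 counted steps of this class, shifts run from +5.2 kcal/mol to +7.9 kcal/mol in eight cases of ten, with a median of +6.4 kcal/mol; this step is among those counted and lies inside that span. As to a further step of the class, the reaction energy at B3LYP-D3(BJ)/def2-TZVP is estimated as the one at B3LYP-D3(BJ)/def2-SVP plus 6.4 kcal/mol, give or take 1.5 kcal/mol (how far the span above reaches from its median); what the margin covers is the shift's spread among the counted steps, not the error of either level. For this step the rule yields -51.3 kcal/mol plus 6.4 kcal/mol, that is -44.9 kcal/mol; the calculation at B3LYP-D3(BJ)/def2-TZVP has -45.2 kcal/mol, 0.3 kcal/mol away, inside the margin. With the geometries unchanged, a better level, ωB97M-V/def2-TZVP, gives this step a reaction energy of -59.1 kcal/mol.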